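`[CH2:3]=[CH2:9].[H]/N=C/[C:8](=O)/[CH:7]=N/[H]`

Two carbon-carbon bonds have to be made, C9-C8 and C3-C7, and one has to be given up, C8-C7. The partners are ethene, `[CH2:3]=[CH2:9]`, and a ketone whose carbonyl carbon carries an imine arm on either side, `[H]/N=C/[C:8](=O)/[CH:7]=N/[H]`. C8 is the carbonyl carbon. C7 is the imine carbon of one arm and is bonded directly to C8. In the product, `[H]/N=C/[C:8](=O)[CH2:9][CH2:3]/[CH:7]=N/[H]`, the two carbons of ethene stand between C8 and C7, so the alkene has been inserted into the bond that joined the carbonyl group to that arm. C9 is now attached to C8, C3 is attached to C7, and C9-C3 drops to a single bond. The second imine arm on C8, the carbonyl oxygen and both imine nitrogens keep the bonding partners they had.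

The four reacting atoms C9, C8, C7 and C3 form a ring of four atoms at the transition state. The drawn structures leave several things open. Do the bonds change in one sweep along the path? Does one of the new bonds run ahead of the other changes? Where in the course of these changes does the energy maximum lie, and how high is it?

Two conventions are needed for following the path. As for the bonds, by bond order is meant the Wiberg bond order in the IAO basis. As for the energies, energies are given in electronic energy at B3LYP-D3(BJ)/def2-SVP in the gas phase, unless something else is named, and a barrier is counted from the complex of the two partners.

The path is followed from the reactant end, and the thing to look at is the four-membered arrangement itself: the two contacts between the ethene carbons and the ketone, and the bond C8-C7 that lies between them. In the calculation, 2% into the stretch of the path in which the bonds change, the electronic energy at B3LYP-D3(BJ)/def2-SVP in the gas phase stands at 18.7 kcal/mol above the complex of the two partners; C9-C8 is 2.31 Å long (bond order 0.11), C3-C7 is 2.52 Å long (0.03), C8-C7 is 1.51 Å long (0.95).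

The next place to inspect is the region of the energy maximum, with attention on the same three distances and their bond orders. Its position is given directly: the transition state comes at 49% of the stretch of the path in which the bonds change. Practically at that place, 50% into the stretch of the path in which the bonds change, the electronic energy at B3LYP-D3(BJ)/def2-SVP in the gas phase stands at 56.4 kcal/mol above the complex of the two partners; C9-C8 is 1.68 Å long (bond order 0.70), C3-C7 is 2.15 Å long (0.29), C8-C7 is 1.74 Å long (0.63). For the location of the saddle point, judged by how far the bond changes have come, the transition state is central.

How do the three changes stand relative to one another there? For the pair of new bonds, at the transition state, C3-C7 is less advanced than C9-C8. For the new bond at the carbonyl carbon and the bond that is given up, at the transition state, C8-C7 is less advanced than C9-C8.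

The sequence over the whole path is the remaining structural question. Along the path C9-C8 changes before C3-C7, and along the path C9-C8 changes before C8-C7. As to the number of phases, along the path the bonds change in one stage.

What remains is the height of the climb. The optimised saddle point corresponds to a 56.4 kcal/mol barrier in electronic energy above the complex of the two partners at B3LYP-D3(BJ)/def2-SVP in the gas phase. A single-point energy on the same geometries yields a 59.2 kcal/mol barrier in electronic energy above the complex of the two partners at ωB97M-V/def2-TZVP//B3LYP-D3(BJ)/def2-SVP in the gas phase.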